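In `COC/[C:9](=[N:2]\C)[O:3][C:7](C)=O>>COC[C:9]([N:2](C)[C:7](C)=O)=[O:3]`, which bonds have to be made and broken, and what barrier does the calculation find for the step?

N2-C7 is the bond to be made, and O3-C7 is the bond to be broken. The step drawn here, read from left to right, is a Mumm rearrangement.

Take the reactant, `C/[N:2]=[C:9](\COC)[O:3][C:7](C)=O`, and read it outward from C9. This carbon carries three neighbours: the carbon of a methoxymethyl group, N2 through a double bond, and O3 through a single bond. N2 bears a methyl group besides its bond to C9. O3 stands between two carbons, linking C9 to C7. C7 is the carbon of an acetyl group: it carries a methyl group and a carbonyl oxygen, and O3 is its third neighbour.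

The molecule is an open chain, and the change takes place within this one molecule. The acetyl group changes its home from O3 to N2, and both of these atoms are bonded to C9. N2-C7 forms and O3-C7 breaks. At C9 the other two bonds change as well: C9-O3 rises to a double bond, and C9-N2 drops to a single bond. The methoxymethyl group on C9, the methyl group on N2, and the methyl group and carbonyl oxygen on C7 all stay in place.

The product, `COC[C:9](=[O:3])[N:2](C)[C:7](C)=O`, is an imide. N2 now bears its methyl group and two acyl carbons, C7 and C9, and O3 is the carbonyl oxygen of C9.

Barriers from the reactant at its lowest located minimum, in electronic energy, in the gas phase, on geometries optimised at B3LYP-D3(BJ)/def2-SVP. At B3LYP/def2-SVP this step's barrier is 18.4 kcal/mol, at B3LYP-D3(BJ)/def2-SVP 18.4 kcal/mol: a move by 0.0 kcal/mol. Over 96 steps of the class, computed alike, that change has a median of -0.9 kcal/mol; its middle eight tenths run from -1.9 kcal/mol to +0.3 kcal/mol: this step lies inside that span. What to allow for on a next step of this class computed alike: 1.2 kcal/mol around the barrier at B3LYP/def2-SVP with the class's median added, as in eight of ten or more of these steps. For this step the sum is 17.5 kcal/mol and the barrier at B3LYP-D3(BJ)/def2-SVP 18.4 kcal/mol: 0.9 kcal/mol apart, within the allowance; with nothing added the two barriers lie 0.0 kcal/mol apart; this step is one of the 96 steps counted.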